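Student: How close can one come to the transition state of this cycloaddition from the drawn structures alone, and where does such an estimate land?

Let us begin with what the forecaster could see, and what it could see nothing of. It had the two drawn molecules, the ring they make, the list of bonds that change, the level of theory and the medium. It had no computed length, no bond order, no energy. To fix names: partner A is `CC[CH:4]=[N+:2]=[N-:5]`, which bears N2, C4 and N5, and partner B is `[CH:6]#[C:3]C(F)(F)F`, which bears C3 and C6. The whole step, with labels, is `CC[CH:4]=[N+:2]=[N-:5].FC(F)(F)[C:3]#[CH:6]>>CC[C@H:4]1[N:2]=[N:5][C:3](C(F)(F)F)=[CH:6]1`. As drawn, C4 carries the ethyl group and a hydrogen, N2 sits in the middle of the three-atom unit, and N5 is its outer end. In the alkyne, C3 carries the trifluoromethyl group and C6 carries only a hydrogen. The bond C4-C6 forms and the bond N5-C3 forms, so a ring of five atoms closes, with the two nitrogens next to each other.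

Now the reasoning. The forecaster reasoned that the ethyl group should make C4 the better donor end of the three-atom unit. It reasoned that the trifluoromethyl group should bring down the empty orbital of the alkyne, and that this orbital should weigh more on C6. The best overlap was therefore expected between C4 and C6, and that contact was expected to be the shorter of the two at the saddle point. The contact between N5 and C3 was expected to be noticeably longer. The forecaster thought the reaction should release a great deal of free energy, so it expected a transition state that comes early. For the barrier, the forecaster assumed that a well-matched pair would pay little for distortion. It reasoned that bringing two molecules together should add a further cost in free energy, and that bending an alkyne should add somewhat more.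

Then comes the optimised saddle point, in which the reacting atoms form a ring of five atoms. For the carbon-carbon contact the calculation finds C4-C6 measuring 2.26 Å at the transition state. On that distance: the forecast of 2.20 Å for C4-C6 was 0.06 Å too short, which counts as a hit. The carbon-nitrogen contact comes next, and the same structure has N5-C3 measuring 2.40 Å. The forecast of 2.60 Å for N5-C3 was 0.20 Å too long. For scale, the finished ring has C4-C6 measuring 1.49 Å at the product end of the path and N5-C3 measuring 1.43 Å.

How far have the two bonds come by then? A word on the yardstick: charges are IAO charges and bond orders are Wiberg bond orders in the IAO basis, at B3LYP-D3(BJ)/def2-SVP. By that yardstick, C4-C6 stands at 28% of its change in bond order at the transition state, and N5-C3 stands at 18% of its change in bond order. Averaged, the two forming bonds have made 23% of their change in bond order on average. As for the place of the saddle point on the path, the blind forecast that the transition state would be early holds: the transition state is early.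

Electrons move between the molecules as well: partner A has given up 0.17 e of charge at the transition state, and partner B has taken up 0.17 e of charge at the transition state. The orbital energies of the separate molecules stand beside this, since the gap from the HOMO of partner B to the LUMO of partner A at B3LYP-D3(BJ)/def2-SVP, 7.7 eV, is larger than the gap from the HOMO of partner A to the LUMO of partner B at B3LYP-D3(BJ)/def2-SVP, 5.4 eV.

What remains is the height of the climb. The convention comes before any energy: what follows is free energy (harmonic, 1 atm) at M06-2X/def2-TZVP on geometries from B3LYP-D3(BJ)/def2-SVP in the gas phase wherever nothing else is named, with each barrier counted from the separated molecules. The ring closure ends with a reaction energy of -41.5 kcal/mol in free energy (harmonic, 1 atm) between the separate, relaxed molecules of the two sides at M06-2X/def2-TZVP//B3LYP-D3(BJ)/def2-SVP in the gas phase. To reach the saddle point, the computed path asks for a 22.3 kcal/mol barrier in free energy (harmonic, 1 atm) above the separated molecules at M06-2X/def2-TZVP//B3LYP-D3(BJ)/def2-SVP in the gas phase. Set against that figure, the blind forecast of 19.0 kcal/mol for the barrier in free energy (harmonic, 1 atm) above the separated molecules at M06-2X/def2-TZVP//B3LYP-D3(BJ)/def2-SVP in the gas phase was 3.3 kcal/mol too low.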